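Start with the groups drawn on the reacting atoms in this reaction: `CC(=O)[C:2]#[N+:1][N-:5]C.CN(C)[C:9]#[N:6]>>CC(=O)[c:2]1[n:1][n:5](C)[c:9](N(C)C)[n:6]1`. What do you find on `C[N-:5][N+:1]#[C:2]C(C)=O`? At one end of the chain, C2 carries an acetyl group, and the carbonyl carbon of that group is the direct neighbour of C2. At the other end, N5 carries a methyl group and the formal negative charge. Between them stands N1, with the formal positive charge, joined to C2 by a bond drawn triple and to N5 by a bond drawn single. Now turn to the second molecule, `CN(C)[C:9]#[N:6]`. What sits on its reacting atoms? N6 is the terminal atom of a triple bond to C9, and C9 carries a dimethylamino group, whose nitrogen is the direct neighbour of C9. As drawn, from left to right, this step is a 1,3-dipolar cycloaddition of a nitrile imine to a nitrile.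

So what has to happen between these two molecules? Two bonds form, and each of them joins one molecule to the other. C2-N6 forms between the carbon with the acetyl group and the terminal nitrogen. N5-C9 forms between the nitrogen with the methyl group and the carbon with the dimethylamino group. Does anything break as drawn? You can check that atom by atom: every pair of atoms bonded on the left is still bonded on the right. What becomes of the two triple bonds, then? C2-N1 and N6-C9 are drawn triple on the left, and on the right each of them is a bond of the new ring.

Now walk round that ring in the product, `CC(=O)[c:2]1[n:6][c:9](N(C)C)[n:5](C)[n:1]1`. You go from C2 to N1, on to N5, on to C9, on to N6 and back to C2. That gives a five-membered ring of two carbons and three nitrogens. Where have the groups gone? The acetyl group is still on C2, the methyl group is still on N5, and the dimethylamino group is still on C9, while N1 and N6 carry no group. The formal charges of the left-hand side are gone from the drawing.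

At the saddle point, the reacting atoms C2, N1, N5, C9 and N6 form a ring of five atoms. How far along the path from the two molecules to the product does that saddle point stand?

Counted from the complex of the two partners, the energies are electronic, at B3LYP-D3(BJ)/def2-SVP in the gas phase; how far a bond has come is measured by the share made of its change in Wiberg bond order from end to end of the path. The step has a barrier of 9.5 kcal/mol and a reaction energy of -73.6 kcal/mol. At the saddle point C2-N6 measures 1.99 Å (bond order 0.33) and N5-C9 measures 2.71 Å (bond order 0.08). 16%: so far, on the mean, the two forming bonds have come at the saddle point; over 47 steps of the class, computed alike, the median is 17%, and the middle eight tenths run from 15% to 18%: this step lies at the lower edge of that span, within a point of its end. Up to a reaction energy of -78.0 kcal/mol, their median, these steps make up the more downhill half, with saddle points at a median of 17%; the other half at 17%: within a point of each other: in this class the two halves do not part; this step is of the less downhill half. Three classes, computed alike and ordered by their median reaction energies, each with that median and, behind it, the median of how far the bonds have come at its saddle points: this step's own class, 47 steps: -78.0 kcal/mol, 17%; 34 steps of the kind a Diels-Alder reaction of a 2-pyrone with an alkene: -13.6 kcal/mol, 40%; 65 steps of the kind a sulfoxide syn elimination: +1.2 kcal/mol, 50%. A next step of this step's class has 2 points to allow for around the class's median: eight of ten or more of its steps keep within that. At the more reliable ωB97M-V/def2-TZVP the median reaction energy for the Diels-Alder reaction of a 2-pyrone with an alkene would be about -21 kcal/mol in place of -13.6 kcal/mol. At ωB97M-V/def2-TZVP the median reaction energy for the sulfoxide syn elimination would be about +10 kcal/mol in place of +1.2 kcal/mol.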